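The reaction `O[CH:9]=[CH2:7].N[CH2:4][CH:5]=O>>N[CH2:4][CH:9](O)[CH2:7][CH:5]=O` has bonds to make and to break: C9-C4 and C7-C5 form, and C4-C5 breaks. What changes in this step is this: two carbon-carbon bonds form, a carbon-carbon bond breaks and a carbon-carbon double bond becomes a single bond; the class of this step holds steps that start from two molecules, taken from a public data set and computed anew, that share one pattern of such changes with it. In the steps of one class the same bonds change and the same ones share an atom; the members have at most 10 non-hydrogen atoms. One molecule is ethenol, whose double bond joins C9 and C7. C9 bears a hydroxyl group and one hydrogen; C7 is a methylene end with two hydrogens. The other molecule is aminoacetaldehyde. Its C4 is a methylene carbon bearing the amino group, and its C5 is the carbon of the aldehyde group, bearing the oxygen and one hydrogen; C4-C5 is the single bond between these two carbons. C9, C7, C5 and C4 are the reacting atoms, and at the saddle point they form a ring of four atoms. In the product C9-C7 drops to a single bond, and the four carbons stand in one open chain. C9 now bears the hydroxyl group, one hydrogen and C4, which keeps its amino group and two hydrogens. C7 is a methylene carbon between C9 and C5, and C5 is the aldehyde carbon of the chain's far end. One level throughout, B3LYP-D3(BJ)/def2-SVP, gas phase, geometries and harmonic frequencies included; in this class two molecules meet at the saddle point; each barrier is taken from the separated molecules. To the electronic barrier is added the change in zero-point energy, the energy that a molecule's vibrations keep even at absolute zero. With zero-point energy the barrier of this step reads 55.1 kcal/mol, in electronic energy 53.5 kcal/mol: they differ by the correction, +1.6 kcal/mol. Counted over 186 of the class's steps, the correction has a median of +0.9 kcal/mol; the middle four fifths reach from +0.1 kcal/mol to +1.5 kcal/mol; the step told here lies over that range. For a further step of the class: its electronic barrier plus 0.9 kcal/mol, margin 0.8 kcal/mol: enough in at least four of five counted steps. Here: 54.4 kcal/mol by the sum, 55.1 kcal/mol by the calculation: 0.7 kcal/mol apart, inside the margin; the margin is the longer of that range's two sides from the median, so a step beyond the end nearer the median can still lie inside it.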